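How far has each of the two new bonds come when this step crosses its saddle point? The step as drawn is `C[C:1]#[N+:7][CH2-:5].C[C@@H](Br)[CH:8]=[O:6]>>C[C@@H](Br)[C@H:8]1[C:1](C)=[N:7][CH2:5][O:6]1`. As drawn, from left to right, this step is a 1,3-dipolar cycloaddition of a nitrile ylide to a carbonyl group. In this case, partner A is `[CH2-:5][N+:7]#[C:1]C`, which bears C1, C5 and N7, and partner B is `C[C@@H](Br)[CH:8]=[O:6]`, which bears O6 and C8.

The product, `C[C:1]1=[N:7][CH2:5][O:6][C@H:8]1[C@@H](C)Br`, holds a five-membered ring. Reading the labels across the arrow, two bonds form: C1-C8 joins the methyl-bearing carbon of partner A to the carbonyl carbon of partner B, and C5-O6 joins the methylene end of partner A to the carbonyl oxygen. C8-O6 drops to a single bond, and C1-N7 drops from a triple to a double bond. In partner A, C5 carries the formal negative charge and N7 the formal positive one. C8 bears a hydrogen and a carbon that holds bromine and a methyl group, and that neighbouring carbon keeps all its bonds as drawn. Several questions stand open. Do the two new bonds grow at one pace? Which partner hands charge to which? How high is the climb, and where does the step end?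

At the saddle point the optimised structure has C1-C8 at 2.11 Å and C5-O6 at 2.52 Å at the transition state. The product end of the path has a C1-C8 distance of 1.53 Å at the product end of the path and a C5-O6 distance of 1.43 Å. Bond orders offer a common measure of progress. Charges are IAO charges and bond orders are Wiberg bond orders in the IAO basis, at B3LYP-D3(BJ)/def2-SVP. In those terms, C1-C8 stands at 30% of its change in bond order at the transition state, and C5-O6 stands at 12% of its change in bond order. C1-C8 is further along than C5-O6 at the transition state: the bond order of C1-C8 at the transition state, 0.38, is larger than that of C5-O6, 0.14. For the pair, the calculation reports a synchronicity of 0.56 at the transition state. The transition state is early, and the two forming bonds have made 21% of their change in bond order on average at the transition state. Among the bonds present from the start, the same structure has C8-O6 with a bond order of 1.60 and C5-N7 with a bond order of 1.60.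

Which way does charge pass between the partners? Of the two pairings of frontier orbitals, the gap from the HOMO of partner B to the LUMO of partner A at B3LYP-D3(BJ)/def2-SVP, 7.3 eV, is larger than the gap from the HOMO of partner A to the LUMO of partner B at B3LYP-D3(BJ)/def2-SVP, 3.7 eV. In the computed charges, partner A has given up 0.31 e of charge at the transition state, and partner B has taken up 0.31 e of charge at the transition state. At O6 the path runs from -0.42 e on O6 at the reactant end of the path to -0.50 e on O6 at the transition state.

That leaves the energies. What follows is electronic energy with zero-point energy at ωB97M-V/def2-TZVP on geometries from B3LYP-D3(BJ)/def2-SVP in the gas phase wherever nothing else is named, with each barrier counted from the separated molecules. In the calculation the climb comes out as a barrier of -2.8 kcal/mol in electronic energy with zero-point energy above the separated molecules at ωB97M-V/def2-TZVP//B3LYP-D3(BJ)/def2-SVP in the gas phase. Beside it stands a barrier of 2.0 kcal/mol in electronic energy with zero-point energy above the complex of the two partners at ωB97M-V/def2-TZVP//B3LYP-D3(BJ)/def2-SVP in the gas phase. Counted from the separated molecules this barrier is negative: the two first bind to a complex 4.8 kcal/mol below them, and the saddle point still lies below where they started. Where does the step end? The two sides of the arrow are separated by a reaction energy of -60.0 kcal/mol in electronic energy with zero-point energy between the separate, relaxed molecules of the two sides at ωB97M-V/def2-TZVP//B3LYP-D3(BJ)/def2-SVP in the gas phase.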